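`Cl[C:7]#[N+:5][O-:4].O=C1C=CC(=O)[CH:6]=[C:8]1Cl`

Pair notes, one group swapped. Both reactions use the same dipole, `[O-:4][N+:5]#[C:7]Cl`, a nitrile oxide with chlorine on C7, and add it across C8-C6 of a six-membered ring with two carbonyl groups. The chloro member starts from `O=C1C=CC(=O)[C:8](Cl)=[CH:6]1`, the methoxycarbonyl member from `COC(=O)[C:8]1=[CH:6]C(=O)C=CC1=O`. In each, C8 carries the varied group and C6 carries a hydrogen. C7-C8 forms at the substituted carbon, O4-C6 forms at its neighbour, C7-N5 drops from a triple to a double bond, and C8-C6 drops to a single bond. The varied group thus sits directly on an atom that gains a bond.

The forecaster reasoned that chlorine would change the ring only modestly. It reasoned that the ester group would act as a genuine acceptor conjugated with the double bond. The forecaster expected that group to pull density out of the ring and to put positive character on C6, the carbon that would receive O4. The forecaster thought the quaternary centre at C8 would cost something. It judged that the electronic gain would outweigh this cost, and it expected only a diminishing increment on a ring already so activated. The forecaster concluded that the methoxycarbonyl member would have the lower barrier.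

Barriers are counted from the separated molecules; unless something else is named they are given in electronic energy, in the gas phase, at ωB97M-V/def2-TZVP//B3LYP-D3(BJ)/def2-SVP. The blind forecast that the methoxycarbonyl member would have the lower barrier holds: the barrier in electronic energy above the separated molecules at ωB97M-V/def2-TZVP//B3LYP-D3(BJ)/def2-SVP in the gas phase for the chloro member, 8.9 kcal/mol, is higher than that for the methoxycarbonyl member, 5.4 kcal/mol. With the group on C8 changed from chloro to methoxycarbonyl, the barrier in electronic energy above the separated molecules at ωB97M-V/def2-TZVP//B3LYP-D3(BJ)/def2-SVP in the gas phase of the methoxycarbonyl member lies 3.5 kcal/mol below that of the chloro member. On the size of that gap, the blind forecast of 2.0 kcal/mol for the gap by which the methoxycarbonyl member would lie below the other, both barriers taken in electronic energy above the separated molecules at ωB97M-V/def2-TZVP//B3LYP-D3(BJ)/def2-SVP in the gas phase, came out 1.5 kcal/mol too small, which counts as a hit. Read a second way, the barrier in electronic energy above the separated molecules at B3LYP-D3(BJ)/def2-SVP in the gas phase for the methoxycarbonyl member, 0.1 kcal/mol, is lower than that for the chloro member, 4.1 kcal/mol. Where the step ends, the reaction energy in electronic energy between the separate, relaxed molecules of the two sides at ωB97M-V/def2-TZVP//B3LYP-D3(BJ)/def2-SVP in the gas phase for the chloro member, -46.3 kcal/mol, is higher than that for the methoxycarbonyl member, -51.1 kcal/mol.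

Now the transition states. In each member the reacting atoms form a ring of five atoms, and in the methoxycarbonyl member the ester carbonyl is s-cis to the reacting C8-C6 double bond. By bond order is meant the Wiberg bond order in the IAO basis, by charge the IAO charge, at B3LYP-D3(BJ)/def2-SVP. The transition state is early in both members. How evenly do the two new bonds move? The synchronicity at the transition state of the chloro member, 0.93, is smaller than that at the transition state of the methoxycarbonyl member, 0.99. The two members are about the same in the mean share of their change in bond order that the two forming bonds have made, the charge on C7 and the charge on O4, all at the transition state.

What differs sits on the two ring carbons. On C8, the carbon with the varied group, the charge on C8 at the transition state of the methoxycarbonyl member, -0.11 e, is more negative than that at the transition state of the chloro member, -0.06 e. Then its neighbour, the carbon meeting O4: the charge on C6 at the transition state of the methoxycarbonyl member, -0.10 e, is more positive than that at the transition state of the chloro member, -0.14 e. Does the charge on C6 at the transition state go along with the barrier? In this pair the lower barrier in electronic energy above the separated molecules at ωB97M-V/def2-TZVP//B3LYP-D3(BJ)/def2-SVP in the gas phase goes with the less negative charge on C6 at the transition state.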